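What can be read off the drawing before any energy is asked for? The reactant `CN(C)C(=O)[C:7]1=[CH:3][CH2:4][C:5](=[O:9])[CH2:1]1` is a five-membered ring. C5 is a ketone carbon, double-bonded to O9 and flanked by two methylene groups, C4 and C1. The ring alkene lies opposite it, between C7 and C3, and C7 bears the dimethylamide group. On the product side stand `CN(C)C(=O)[C:7]([CH:3]=[CH2:4])=[CH2:1]` and `[C-:5]#[O+:9]`. C4-C5 breaks and C1-C5 breaks, and C5 leaves with O9. C4-C3 rises to a double bond, C7-C1 rises to a double bond, and C3-C7 drops to a single bond. The amide stays on C7 throughout.

How high should the climb be? The forecaster reasoned that the ring releases no stored energy on opening and that the two bonds to be cut are ordinary single bonds to a carbonyl carbon. It reasoned that both would have to stretch before the new diene and the carbon monoxide triple bond could pay anything back, so a slow thermal step was expected. The forecaster thought that the amide would stay conjugated on both sides, and that it might trim the barrier slightly. For the reaction energy, the forecaster argued that two single bonds are traded for one new pi bond, a stronger carbon-oxygen bond and diene conjugation, so the exchange should cost energy.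

Before a number means anything, what has to be fixed is its convention: barriers are counted from the reactant at its lowest located minimum; unless something else is named they are given in electronic energy, in the gas phase, at ωB97M-V/def2-TZVP//B3LYP-D3(BJ)/def2-SVP. In that convention the calculation finds a barrier of 53.5 kcal/mol in electronic energy above the reactant at its lowest located minimum at ωB97M-V/def2-TZVP//B3LYP-D3(BJ)/def2-SVP in the gas phase. The blind forecast of 47.0 kcal/mol for the barrier in electronic energy above the reactant at its lowest located minimum at ωB97M-V/def2-TZVP//B3LYP-D3(BJ)/def2-SVP in the gas phase came out 6.5 kcal/mol too low. On the balance between the two sides, the blind forecast of 12.0 kcal/mol for the reaction energy in electronic energy between the separate, relaxed molecules of the two sides at ωB97M-V/def2-TZVP//B3LYP-D3(BJ)/def2-SVP in the gas phase came out 13.3 kcal/mol too low.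

From where else can the count start? Following the path back from the saddle point to its own end gives a barrier of 53.5 kcal/mol in electronic energy above the minimum at the reactant end of the path at ωB97M-V/def2-TZVP//B3LYP-D3(BJ)/def2-SVP in the gas phase.

What does the choice of method do on the same geometries? Side by side, on the geometries optimised at B3LYP-D3(BJ)/def2-SVP, the saddle point's and those of the minima on both sides, the barrier in electronic energy above the reactant at its lowest located minimum in the gas phase comes to 51.7 kcal/mol at B3LYP-D3(BJ)/def2-SVP, 51.2 kcal/mol at B3LYP/6-31G(d), 50.1 kcal/mol at B3LYP-D3(BJ)/6-31G(d) and 53.5 kcal/mol at ωB97M-V/def2-TZVP. Against the geometry's own method, set against B3LYP-D3(BJ)/def2-SVP, B3LYP/6-31G(d)//B3LYP-D3(BJ)/def2-SVP moves the barrier, counted from the reactant at its lowest located minimum, by 0.5 kcal/mol, which counts as about the same, both in electronic energy in the gas phase. With the dispersion term kept, set against B3LYP-D3(BJ)/def2-SVP, B3LYP-D3(BJ)/6-31G(d)//B3LYP-D3(BJ)/def2-SVP lowers the barrier, counted from the reactant at its lowest located minimum, by 1.6 kcal/mol, both in electronic energy in the gas phase.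

What remains is the medium. For one model of the aromatic solvent, going from the gas phase to a conductor-like polarizable continuum model of toluene at B3LYP-D3(BJ)/def2-SVP, in electronic energy, raises the barrier, counted from the reactant at its lowest located minimum, by 1.4 kcal/mol. For the other model, going from the gas phase to the SMD (solvation model based on density) continuum model of toluene at B3LYP-D3(BJ)/def2-SVP, in electronic energy, raises the barrier, counted from the reactant at its lowest located minimum, by 3.4 kcal/mol. Turning to the nitrile solvent, going from the gas phase to a conductor-like polarizable continuum model of acetonitrile at B3LYP-D3(BJ)/def2-SVP, in electronic energy, raises the barrier, counted from the reactant at its lowest located minimum, by 2.4 kcal/mol. Finally, going from the gas phase to the SMD (solvation model based on density) continuum model of acetonitrile at B3LYP-D3(BJ)/def2-SVP, in electronic energy, raises the barrier, counted from the reactant at its lowest located minimum, by 4.3 kcal/mol.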